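`O=Cc1ccc([C:1]#[N+:8][S-:9])cc1.[CH:2]#[CH:7]`

Take the two partners in turn, and keep your pencil on the atoms that carry labels. In one partner, C1 sits on a benzene ring, and that ring carries an aldehyde group at the para position. C1 is joined by a triple bond to N8, which bears a positive formal charge. N8 is joined to S9, which bears a negative formal charge. So you have a chain of three atoms, C1, N8 and S9, with the benzene ring on one end and nothing beyond the sulfur on the other. The other partner has no substituent to speak of: C2 and C7 are joined by a triple bond, and each of them carries one hydrogen and no other group.

Here is the step as drawn: `O=Cc1ccc([C:1]#[N+:8][S-:9])cc1.[CH:2]#[CH:7]>>O=Cc1ccc(-[c:1]2[n:8][s:9][cH:7][cH:2]2)cc1`. The step drawn here, read from left to right, is a 1,3-dipolar cycloaddition of a nitrile sulfide to an alkyne.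

Now read the right-hand side with care. The product holds a five-membered ring, with the nitrogen and the sulfur next to each other. Two bonds form, C1-C2 and S9-C7. The benzene ring with its aldehyde group stays on C1, and C2 and C7 each keep their hydrogen. C1-N8 and C2-C7, triple bonds on the left, both stand in that ring on the right.

Before you walk the path, you need two conventions. Energies are given in electronic energy at B3LYP-D3(BJ)/def2-SVP in the gas phase, unless something else is named, and a barrier is counted from the complex of the two partners. The bond orders are of Wiberg's kind, in the IAO basis.

Now follow the atoms of the two new bonds. How far apart do C1 and C2 stand, and S9 and C7, as you join the path? At 1% of the stretch of the path in which the bonds change the electronic energy at B3LYP-D3(BJ)/def2-SVP in the gas phase is 8.8 kcal/mol above the complex of the two partners, with C1-C2 at 2.59 Å (bond order 0.07), S9-C7 at 2.96 Å (0.08).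

Next, turn to the saddle point. Where does the transition state lie? The transition state comes at 22% of the stretch of the path in which the bonds change. How far have the bond changes come at that spot? Judged by how far the bond changes have come, the transition state is early. And how high is it? The computed climb comes out as a barrier in electronic energy above the complex of the two partners at B3LYP-D3(BJ)/def2-SVP in the gas phase that comes to 12.3 kcal/mol. Beside it stands a barrier in electronic energy above the complex of the two partners at ωB97M-V/def2-TZVP//B3LYP-D3(BJ)/def2-SVP in the gas phase that comes to 14.8 kcal/mol.

As for the shape of the path, along the path the bonds change in one stage.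

Go back now to the atoms of the ring. What lengths and bond orders do C1-C2 and S9-C7 reach at the close of that stretch? At 100% of the stretch of the path in which the bonds change the electronic energy at B3LYP-D3(BJ)/def2-SVP in the gas phase is 70.4 kcal/mol below the complex of the two partners, with C1-C2 at 1.46 Å (bond order 1.19), S9-C7 at 1.87 Å (1.13). At 100% of that stretch the path is not yet at its end: the energy there lies 7.0 kcal/mol above the minimum at the product end of the path. The calculation gives a reaction energy of -77.4 kcal/mol in electronic energy between the minima at the two ends of the path at B3LYP-D3(BJ)/def2-SVP in the gas phase.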